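The question: in `C[B:4](C)[CH2:6][C:3](c1ccc(C#N)cc1)=[O:9]>>C[B:4](C)[O:9][C:3](c1ccc(C#N)cc1)=[CH2:6]`, which bonds change, and how high is the barrier of this step?

The bond to be made is B4-O9 and the bond to be broken is B4-C6, and C6-C3 and C3-O9 change their order. As drawn, from left to right, this step is a 1,3-shift of boron from carbon to oxygen in an alpha-boryl ketone.

The reactant, `C[B:4](C)[CH2:6][C:3](=[O:9])c1ccc(C#N)cc1`, is one neutral molecule, and its reacting atoms lie in a single chain: B4 is bonded to C6, C6 to C3, and C3 to O9. B4 bears two methyl groups besides C6 and carries no formal charge. C6 is a methylene carbon with two hydrogens, and it stands between B4 and the carbonyl carbon. C3 is that carbonyl carbon: it holds O9 by a double bond, C6 by a single bond, and a benzene ring as its third substituent. That ring bears a cyano group para to C3. O9 is bonded to C3 alone, and B4 and O9 share no bond in the reactant.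

Across the step, C6-C3 rises to a double bond and C3-O9 drops to a single bond. No bond to hydrogen changes.

The product, `[CH2:6]=[C:3]([O:9][B:4](C)C)c1ccc(C#N)cc1`, is new in its boron-oxygen bond B4-O9 and its carbon-carbon double bond C6-C3: B4 now bears O9 and the two methyl groups, O9 links B4 to C3, C6 is a terminal methylene, and C3 bears C6, O9 and the benzene ring.

The geometries come from B3LYP-D3(BJ)/def2-SVP; the barriers, electronic energies in the gas phase, count from the reactant at its lowest located minimum. +1.7 kcal/mol: by so much this step's barrier moves from B3LYP-D3(BJ)/def2-SVP, 10.0 kcal/mol, to B3LYP-D3(BJ)/def2-TZVP, 11.7 kcal/mol. In its class, 41 steps computed alike, the same change comes to +1.4 kcal/mol in the median and to between +0.7 kcal/mol and +1.7 kcal/mol in eight of ten: this step lies at the upper edge of that span. In eight of ten or more of these steps the class's median, added to the barrier at B3LYP-D3(BJ)/def2-SVP, gave the barrier at B3LYP-D3(BJ)/def2-TZVP to within 0.7 kcal/mol: on a next step of the class computed alike allow for that much. For this step the sum is 11.4 kcal/mol and the barrier at B3LYP-D3(BJ)/def2-TZVP 11.7 kcal/mol: 0.3 kcal/mol apart, within the allowance; without the median added the miss is 1.7 kcal/mol; this step is itself among the 41 steps counted.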